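`Clc1ccc([N:4]=[N+:9]=[N-:7])cc1.O=C[CH:8]=[CH2:2]>>O=C[C@H:8]1[N:7]=[N:9][N:4](c2ccc(Cl)cc2)[CH2:2]1`

`O=S(=O)(c1ccccc1)[N:4]=[N+:9]=[N-:7].O=C[CH:8]=[CH2:2]>>O=C[C@H:8]1[N:7]=[N:9][N:4](S(=O)(=O)c2ccccc2)[CH2:2]1`

The two reactions drawn here belong to one class: read from left to right, each is a 1,3-dipolar cycloaddition of an azide to an alkene.

What stays the same in the 4-chlorophenyl member and the phenylsulfonyl member is the alkene, acrolein: an aldehyde group on C8, with C8 double-bonded to the end methylene carbon C2. The azide chain is also common to both: three nitrogens in a row, with N4 carrying the substituent, N9 in the middle with the formal positive charge, and N7 at the free end with the formal negative charge.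

The bond work is the same in both reactions. Two new bonds form, N4-C2 and N7-C8, and no bond breaks. C2-C8 drops to a single bond, and N4-N9 drops to a single bond.

The one change is the group on N4. In the 4-chlorophenyl member, N4 is bonded to a carbon of a benzene ring, with a chlorine on the ring carbon opposite. In the phenylsulfonyl member, N4 is bonded to a sulfur that carries two oxygens and a plain phenyl ring. In both, the group sits directly on a reacting atom, the one that forms the new bond to C2.

Each product is a five-membered ring of C2, C8, N7, N9 and N4, with one double bond, between N7 and N9. The aldehyde group stays on C8, and the varied group stays on N4.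

The barriers are told in electronic energy, in the gas phase; a gap is called only where it is larger than 1.0 kcal/mol; no structure is optimised anew for either level: the geometries are those of B3LYP-D3(BJ)/def2-SVP; for either member a barrier is the height above the separated molecules.

At B3LYP-D3(BJ)/def2-SVP one finds a barrier of 10.8 kcal/mol for the 4-chlorophenyl member and of 9.0 kcal/mol for the phenylsulfonyl member; the gap is 1.8 kcal/mol, and the lower barrier is the phenylsulfonyl member's.

The 4-chlorophenyl member's barrier stands at 16.8 kcal/mol and the phenylsulfonyl member's at 16.9 kcal/mol at ωB97M-V/def2-TZVP; the gap, 0.1 kcal/mol, is too close to call.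

The barriers move by +6.0 kcal/mol for the 4-chlorophenyl member and by +7.9 kcal/mol for the phenylsulfonyl member between B3LYP-D3(BJ)/def2-SVP and ωB97M-V/def2-TZVP; taken as the phenylsulfonyl member's barrier less the 4-chlorophenyl member's, the gap is -1.8 kcal/mol at B3LYP-D3(BJ)/def2-SVP and +0.1 kcal/mol at ωB97M-V/def2-TZVP, a move of 1.9 kcal/mol.

Across 490 counted pairs of 505 reactions in this class, a barrier's move has a median size of 6.2 kcal/mol, a gap's move one of 0.4 kcal/mol, and eight of ten gaps move by no more than 0.8 kcal/mol; of the 278 pairs whose gap is called at B3LYP-D3(BJ)/def2-SVP, the order is kept at ωB97M-V/def2-TZVP by 240, turned round by none and too close to call for 38; this pair is one of those counted.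

Turning to a further pair of the class, the estimate of the gap at ωB97M-V/def2-TZVP is the gap at B3LYP-D3(BJ)/def2-SVP, to within 0.8 kcal/mol in eight cases of ten; against a gap's 0.4 kcal/mol, a barrier's own median move is 6.2 kcal/mol: twice as much or more; the 0.8 kcal/mol comes from the spread of the gaps' moves and holds nothing of the error of either level.

For this pair the gap's move is 1.9 kcal/mol: beyond the 0.8 kcal/mol of eight in ten; the phenylsulfonyl member has the lower barrier at B3LYP-D3(BJ)/def2-SVP; at ωB97M-V/def2-TZVP the two are too close to call.

How often such an estimate holds was counted on some computed cases of the class; for further cases it may hold less often.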